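`CC(C)/[CH:5]=[S+:6]/[O-:4].O=C[CH:2]=[CH2:1]`

Note to self, one swap at a ring-forming step. In `CC(C)/[CH:5]=[S+:6]/[O-:4]` the isopropyl group sits on C5, C5 is double-bonded to S6, and S6 carries O4. The other partner has a bare methylene end at C1 and the varied group on C2. That group is formyl in `[CH2:1]=[CH:2]C=O` and thiazol-2-yl in `[CH2:1]=[CH:2]c1nccs1`. In both reactions C5-C1 and O4-C2 are the new bonds, so C5, S6, O4, C2 and C1 end up in a five-membered ring. The swap therefore sits directly on an atom that gains a bond.

From these structures the forecaster reasoned that the thiazol-2-yl ring would delocalize whatever charge or spin might build at C2 during ring closure. The forecaster pictured C5 as the acceptor end and C1 as the donor end of a well-matched pair in that member. The formyl group should make C1 the electrophilic site, and it should place the nucleophilic O4 next to an electron-depleted C2. The forecaster concluded that the thiazol-2-yl member would have the lower barrier, and it guessed the size of the gap as well.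

The level is ωB97M-V/def2-TZVP//B3LYP-D3(BJ)/def2-SVP in the gas phase and the energies are given in electronic energy, unless something else is named; a barrier is counted from the separated molecules. On the direction of the effect: the blind forecast that the thiazol-2-yl member would have the lower barrier holds: the barrier in electronic energy above the separated molecules at ωB97M-V/def2-TZVP//B3LYP-D3(BJ)/def2-SVP in the gas phase for the formyl member, 16.9 kcal/mol, is higher than that for the thiazol-2-yl member, 15.2 kcal/mol. The blind forecast of 3.0 kcal/mol for the gap by which the thiazol-2-yl member would lie below the other, both barriers taken in electronic energy above the separated molecules at ωB97M-V/def2-TZVP//B3LYP-D3(BJ)/def2-SVP in the gas phase, came out 1.3 kcal/mol too large, which counts as a hit. With thiazol-2-yl in place of formyl on C2, the barrier in electronic energy above the separated molecules at ωB97M-V/def2-TZVP//B3LYP-D3(BJ)/def2-SVP in the gas phase of the thiazol-2-yl member lies 1.7 kcal/mol below that of the formyl member. For comparison, the barrier in electronic energy above the separated molecules at B3LYP-D3(BJ)/def2-SVP in the gas phase for the formyl member, 4.6 kcal/mol, is higher than that for the thiazol-2-yl member, 3.2 kcal/mol.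

Now the two transition states, bond by bond. In each one the reacting atoms form a ring of five atoms; the thiazol-2-yl member's is exo, and the formyl member's is exo and s-cis. The bond orders are of Wiberg's kind, in the IAO basis, at B3LYP-D3(BJ)/def2-SVP. The varied group sits on C2. The bond to ask about next is O4-C2. O4-C2 at the transition state of the thiazol-2-yl member, 2.42 Å, is longer than that bond at the transition state of the formyl member, 2.35 Å. Then comes the other forming bond, C5-C1, along with how far each bond has come. The two members are about the same in the C5-C1 distance, the share of its change in bond order that C5-C1 has made and the share of its change in bond order that O4-C2 has made, all at the transition state. Within each member, at the transition state of the formyl member, C5-C1 is further along than O4-C2, and at the transition state of the thiazol-2-yl member, C5-C1 is further along than O4-C2. The transition state is early in both members.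

The step ends in the ring `CC(C)[C@@H]1C[C@@H](C=O)OS1` for the formyl member and `CC(C)[C@@H]1C[C@@H](c2nccs2)OS1` for the thiazol-2-yl member. The reaction energy in electronic energy between the separate, relaxed molecules of the two sides at ωB97M-V/def2-TZVP//B3LYP-D3(BJ)/def2-SVP in the gas phase for the formyl member, -34.8 kcal/mol, is higher than that for the thiazol-2-yl member, -36.7 kcal/mol.

Does the O4-C2 distance at the transition state go along with the barrier here?

In this pair the lower barrier in electronic energy above the separated molecules at ωB97M-V/def2-TZVP//B3LYP-D3(BJ)/def2-SVP in the gas phase goes with the longer O4-C2 distance at the transition state.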